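`FC(F)(F)c1ccc([N:9]=[N+:7]=[N-:4])cc1.CC(=O)[C:8]#[CH:6]`

Which bonds have to be made and broken between N9, N7, N4, C6 and C8 in `FC(F)(F)c1ccc([N:9]=[N+:7]=[N-:4])cc1.CC(=O)[C:8]#[CH:6]>>CC(=O)[c:8]1[n:4][n:7][n:9](-c2ccc(C(F)(F)F)cc2)[cH:6]1`?

The step drawn here, read from left to right, is a 1,3-dipolar cycloaddition of an azide to an alkyne.

Two bonds have to be made: N9-C6 and N4-C8. No bond breaks outright as drawn; N9-N7, N7-N4 and C6-C8 stay in place, and each goes down in order. Let us take the two molecules one at a time. The azide is a chain of three nitrogens. N9 is the end that carries the benzene ring, N7 is the middle atom with the formal positive charge, and N4 is the other end with the formal negative charge. N9-N7 and N7-N4 are both drawn as double bonds. A trifluoromethyl group stands on the benzene ring, para to N9. The alkyne is a ketone of four carbons, and its triple bond runs between C6 and C8. C6 is the terminal carbon and bears one hydrogen. C8 bears the acetyl group, joined through the carbonyl carbon. Each end of the azide chain meets one alkyne carbon: N9 pairs with C6, and N4 pairs with C8. The product is a triazole, with a new five-membered ring made of N9, N7, N4, C8 and C6. In that ring N9 bears the benzene ring, C8 bears the acetyl group and C6 bears its hydrogen, with C6 standing between N9 and C8.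

Both barriers are electronic energies in the gas phase, counted from the separated molecules, on geometries from B3LYP-D3(BJ)/def2-SVP. The barrier of this step: 17.5 kcal/mol at B3LYP/def2-SVP; 11.9 kcal/mol at B3LYP-D3(BJ)/def2-SVP; the move, -5.6 kcal/mol. The class's own record, 131 steps computed alike: a median move of -6.6 kcal/mol, eight of ten from -8.0 kcal/mol to -5.2 kcal/mol: this step lies inside that span. A next step of this class computed alike: its barrier at B3LYP/def2-SVP plus the class's median, give or take 1.4 kcal/mol, is what to expect at B3LYP-D3(BJ)/def2-SVP: it held in eight of ten or more of these steps. For this step the sum is 10.9 kcal/mol and the barrier at B3LYP-D3(BJ)/def2-SVP 11.9 kcal/mol: 1.0 kcal/mol apart, within the allowance; taken as it is, the barrier at B3LYP/def2-SVP misses that at B3LYP-D3(BJ)/def2-SVP by 5.6 kcal/mol; this step is one of the 131 steps counted.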